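Let us start from what is drawn. One partner is `CC1OC(=O)[N+:8](C)=[C-:7]1`, a five-membered ring that holds a ring oxygen, a carbonyl carbon, the nitrogen N8 with its methyl group, and the carbon C7. As drawn, C7 bears a formal negative charge and N8 a formal positive one, with a double bond between them. The other partner is methane, `[CH4:4]`. The product is `CC1OC(=O)[N:8](C)[CH:7]1[CH3:4]`, where C7 has four single bonds and both formal charges are gone.

Which bonds have to change? We read them off the two drawings. C7-H4 forms and C7-C4 forms, while C4-H4 breaks. So C7 inserts itself between a carbon and a hydrogen of methane. C7, H4 and C4 make a three-membered ring at the saddle point, and N8 stands outside that ring. C7-N8 drops to a single bond in the drawing of the product.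

How high is the barrier for such an event, if we have nothing computed for this case? We borrow from relatives, and we say exactly who they are.

The class is defined by the bonds that form, break and change their bond order (C7-H4 and C7-C4 form, C4-H4 breaks, and C7-N8 changes its bond order), by two reactant molecules and by the RGD1 data set, computed anew at B3LYP-D3(BJ)/def2-SVP; nothing else is shared by rule. The numbers of the class are counted over 36 of the reactions of this class from the RGD1 data set that we have computed anew, each with a path of our own that joins its two ends.

Before we write an energy on the board, the convention: the level is ωB97M-V/def2-TZVP//B3LYP-D3(BJ)/def2-SVP in the gas phase and the energies are given in electronic energy, unless something else is named; a barrier is counted from the complex of the two partners. Over those relatives we find a median barrier of the class of 29.7 kcal/mol in electronic energy above the complex of the two partners. That median is our anchor.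

What does the card then say for our own reaction? Here the class card's estimate of 29.7 kcal/mol for the barrier in electronic energy above the complex of the two partners at ωB97M-V/def2-TZVP//B3LYP-D3(BJ)/def2-SVP in the gas phase, made without this reaction, came out 7.6 kcal/mol too low. How far off does the card tend to be when it is tested on its own relatives? The test returns a mean absolute error of 5.3 kcal/mol for the card's own estimate of the barrier in electronic energy (the median of the other members), each member left out in turn, and for 33% of the members the left-out estimate lies within two kcal/mol of the calculated barrier.

Now the case itself. For our ring and methane the calculation finds a barrier of 37.3 kcal/mol in electronic energy above the complex of the two partners at ωB97M-V/def2-TZVP//B3LYP-D3(BJ)/def2-SVP in the gas phase. And where does the path end? The product side comes with a reaction energy of -46.4 kcal/mol in electronic energy between the minima at the two ends of the path at ωB97M-V/def2-TZVP//B3LYP-D3(BJ)/def2-SVP in the gas phase.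

The lengths remain. What do the relatives look like at their saddle points? They show a median C7-H4 length of 1.22 Å at the transition states of the class and a median C7-C4 length of 2.30 Å. At the edges of the spread we note a 10th-percentile C7-H4 length of 1.18 Å and a 90th-percentile C4-H4 length of 1.55 Å.

How do the card's lengths stand against our saddle point, bond by bond? For the new bond to hydrogen, the class card's estimate of 1.22 Å for C7-H4 at the transition state, made without this reaction, came out 0.05 Å too long. For the new bond between the two carbons, the class card's estimate of 2.29 Å for C7-C4 at the transition state, made without this reaction, came out 0.02 Å too short. For the bond of methane that is given up, the class card's estimate of 1.45 Å for C4-H4 at the transition state, made without this reaction, came out 0.07 Å too short. The optimised saddle point itself has 1.17 Å for C7-H4 and 2.31 Å for C7-C4 and 1.52 Å for C4-H4 at the transition state.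

How far has one bond come relative to another? One word on the measure: by bond order is meant the Wiberg bond order in the IAO basis, at B3LYP-D3(BJ)/def2-SVP. By that measure C7-H4 is further along than C7-C4 at the transition state, and at the transition state, C7-C4 is less advanced than C4-H4. Where on the path does all this sit? In the calculation the saddle point is late.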